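`C[C:6](=O)[C@:2]1(c2cccnc2)[CH:7]=[CH:4][CH:1]=[CH:3]1`

Look first at what sits on the ring. C2, the one saturated carbon of the five-membered ring, carries two groups: the acetyl group, attached through its carbonyl carbon C6, and a pyridyl ring. Its neighbour C7 carries a hydrogen and belongs to the double bond C7-C4, and C1-C3 is the other double bond of the ring.

The step as drawn is `C[C:6](=O)[C@:2]1(c2cccnc2)[CH:7]=[CH:4][CH:1]=[CH:3]1>>C[C:6](=O)[C@H:7]1[C:2](c2cccnc2)=[CH:3][CH:1]=[CH:4]1`.

The step drawn here, read from left to right, is a [1,5]-sigmatropic shift of an acyl group around a cyclopentadiene ring.

C6-C7 forms and C6-C2 breaks. C2-C3 rises to a double bond, C4-C1 rises to a double bond, C7-C4 drops to a single bond and C1-C3 drops to a single bond. The acetyl group ends up on C7, and C2 keeps the pyridyl ring.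

From these structures one would expect the acetyl group to move readily. The forecaster reasoned that its carbonyl pi system should help at the saddle point. It expected the loosening of C6-C2 to bring relief at the quaternary carbon C2. The forecaster expected a barrier clearly lower than for a hydrogen or alkyl shift in the same ring. It also thought that the pyridyl ring would conjugate with the diene on its new unsaturated carbon. The forecaster expected the acetyl group to contribute little to the net energy. It expected the step to run downhill overall.

To put numbers on this, unless something else is named, an energy here is an electronic energy at ωB97M-V/def2-TZVP on geometries from B3LYP-D3(BJ)/def2-SVP in the gas phase, and a barrier is counted from the reactant at its lowest located minimum. The calculation arrives at a barrier in electronic energy above the reactant at its lowest located minimum at ωB97M-V/def2-TZVP//B3LYP-D3(BJ)/def2-SVP in the gas phase that comes to 18.9 kcal/mol. The blind forecast of 22.0 kcal/mol for the barrier in electronic energy above the reactant at its lowest located minimum at ωB97M-V/def2-TZVP//B3LYP-D3(BJ)/def2-SVP in the gas phase came out 3.1 kcal/mol too high.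

Zero-point energy is the vibrational energy that a molecule keeps even at absolute zero. Adding that term gives a barrier in electronic energy with zero-point energy above the reactant at its lowest located minimum at ωB97M-V/def2-TZVP//B3LYP-D3(BJ)/def2-SVP in the gas phase that comes to 18.1 kcal/mol. Enthalpy comes next, with a barrier in enthalpy above the reactant at its lowest located minimum at ωB97M-V/def2-TZVP//B3LYP-D3(BJ)/def2-SVP in the gas phase that comes to 17.9 kcal/mol. Free energy brings a barrier in free energy (harmonic, 1 atm) above the reactant at its lowest located minimum at ωB97M-V/def2-TZVP//B3LYP-D3(BJ)/def2-SVP in the gas phase that comes to 18.5 kcal/mol. Moving the standard state yields a barrier in free energy (harmonic, 1 M) above the reactant at its lowest located minimum at ωB97M-V/def2-TZVP//B3LYP-D3(BJ)/def2-SVP in the gas phase that comes to 18.5 kcal/mol. A separate treatment of the low modes has a barrier in free energy (low modes after Grimme, 1 atm) above the reactant at its lowest located minimum at ωB97M-V/def2-TZVP//B3LYP-D3(BJ)/def2-SVP in the gas phase that comes to 18.4 kcal/mol. With both changes in place, the result is a barrier in free energy (low modes after Grimme, 1 M) above the reactant at its lowest located minimum at ωB97M-V/def2-TZVP//B3LYP-D3(BJ)/def2-SVP in the gas phase that comes to 18.4 kcal/mol.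

The count can also start from the minimum at the reactant end of the path, and from there we have a barrier in electronic energy above the minimum at the reactant end of the path at ωB97M-V/def2-TZVP//B3LYP-D3(BJ)/def2-SVP in the gas phase that comes to 18.9 kcal/mol.

Now to where the step leads. The path has a reaction energy in electronic energy between the minima at the two ends of the path at ωB97M-V/def2-TZVP//B3LYP-D3(BJ)/def2-SVP in the gas phase that comes to -7.4 kcal/mol. The geometry method gives a reaction energy in electronic energy between the minima at the two ends of the path at B3LYP-D3(BJ)/def2-SVP in the gas phase that comes to -9.6 kcal/mol. The two molecules show a reaction energy in electronic energy between the separate, relaxed molecules of the two sides at ωB97M-V/def2-TZVP//B3LYP-D3(BJ)/def2-SVP in the gas phase that comes to -7.8 kcal/mol. The blind forecast of -7.0 kcal/mol for the reaction energy in electronic energy between the separate, relaxed molecules of the two sides at ωB97M-V/def2-TZVP//B3LYP-D3(BJ)/def2-SVP in the gas phase came out 0.8 kcal/mol too high, which counts as a hit.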